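`Clc1ccccc1[N:2]=[N+:7]=[N-:6].C[C:1]([N+](=O)[O-])=[CH2:3]`

The bonds N2-C1 and N6-C3 have to be made in `Clc1ccccc1[N:2]=[N+:7]=[N-:6].C[C:1]([N+](=O)[O-])=[CH2:3]>>C[C@:1]1([N+](=O)[O-])[N:2](c2ccccc2Cl)[N:7]=[N:6][CH2:3]1`. N2 is the azide nitrogen that carries the chlorophenyl ring, N6 is the terminal azide nitrogen, C1 carries the methyl and the nitro group, and C3 is the methylene end of the alkene. As drawn, N2-N7 drops to a single bond and C1-C3 drops to a single bond. C1, N2, N7, N6 and C3 then stand in a five-membered ring. As drawn, from left to right, this step is a 1,3-dipolar cycloaddition of an azide to an alkene.

How high is the barrier of this step? A sceptic cannot take that question as it stands, for a quoted barrier is a bare number until two things are known. Which kind of energy is meant? And from which zero is it counted?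

Unless something else is named, an energy here is an electronic energy at ωB97M-V/def2-TZVP on geometries from B3LYP-D3(BJ)/def2-SVP in the gas phase, and a barrier is counted from the separated molecules. On that footing the step faces a barrier in electronic energy above the separated molecules at ωB97M-V/def2-TZVP//B3LYP-D3(BJ)/def2-SVP in the gas phase that comes to 14.8 kcal/mol.

What happens once zero-point energy enters the count? The calculation places the saddle point at a barrier in electronic energy with zero-point energy above the separated molecules at ωB97M-V/def2-TZVP//B3LYP-D3(BJ)/def2-SVP in the gas phase that comes to 15.9 kcal/mol. And with enthalpy as the measure? Here the step has a barrier in enthalpy above the separated molecules at ωB97M-V/def2-TZVP//B3LYP-D3(BJ)/def2-SVP in the gas phase that comes to 15.3 kcal/mol. Is a free energy a different matter? The harmonic treatment delivers a barrier in free energy (harmonic, 1 atm) above the separated molecules at ωB97M-V/def2-TZVP//B3LYP-D3(BJ)/def2-SVP in the gas phase that comes to 29.8 kcal/mol. The low modes are a choice of their own, and the next thing to know is what another treatment of them does. That treatment brings a barrier in free energy (low modes after Grimme, 1 atm) above the separated molecules at ωB97M-V/def2-TZVP//B3LYP-D3(BJ)/def2-SVP in the gas phase that comes to 30.2 kcal/mol.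

One more choice hides inside every free energy. A standard state is the reference pressure or concentration at which each species is taken to stand when its free energy is counted, and for dissolved species that reference is a fixed molar concentration. On the molar reference the harmonic treatment has a barrier in free energy (harmonic, 1 M) above the separated molecules at ωB97M-V/def2-TZVP//B3LYP-D3(BJ)/def2-SVP in the gas phase that comes to 27.9 kcal/mol. The treatment of the low modes after Grimme has a barrier in free energy (low modes after Grimme, 1 M) above the separated molecules at ωB97M-V/def2-TZVP//B3LYP-D3(BJ)/def2-SVP in the gas phase that comes to 28.3 kcal/mol.

Every one of these counts starts from the separated molecules. Is that the zero to use? The two partners can also form a complex, and that minimum at the reactant end of the path is a starting point of its own. Counted from there, the step has a barrier in electronic energy above the complex of the two partners at ωB97M-V/def2-TZVP//B3LYP-D3(BJ)/def2-SVP in the gas phase that comes to 22.1 kcal/mol. The same zero in the harmonic treatment on the molar reference yields a barrier in free energy (harmonic, 1 M) above the complex of the two partners at ωB97M-V/def2-TZVP//B3LYP-D3(BJ)/def2-SVP in the gas phase that comes to 24.8 kcal/mol.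

And once the ring stands, where has the step arrived? The path ends with a reaction energy in electronic energy between the minima at the two ends of the path at B3LYP-D3(BJ)/def2-SVP in the gas phase that comes to -18.4 kcal/mol. The step shows a reaction energy in electronic energy between the minima at the two ends of the path at ωB97M-V/def2-TZVP//B3LYP-D3(BJ)/def2-SVP in the gas phase that comes to -25.4 kcal/mol.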